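Exam question: for the step `O=C(N(C[CH:6]=[CH2:1])c1[c:3]c(ccc1N(C1CCCC1)CC)-c1ccccc1C(O)=O)Nc1ccc(C)cc1>>c1(-c2ccccc2C(O)=O)ccc(c2N(C[C@H:6]([CH2:1])[c:3]21)C(Nc1ccc(cc1)C)=O)N(C1CCCC1)CC`, which bonds change, what does the transition state look like, and how high is the barrier?

C3 is the radical carbon of the central benzene ring, and as drawn it carries no hydrogen. One ring neighbour of C3 bears the phenyl ring with the carboxylic acid group. The other ring neighbour bears a nitrogen that carries both the allyl group and the carbonyl of a urea unit, whose far nitrogen holds a tolyl group. The next ring carbon along carries the nitrogen with the ethyl and cyclopentyl groups. C6 is the inner alkene carbon of the allyl group, one methylene carbon away from the nitrogen, and C1 is the terminal alkene carbon. C6 is thus tied through that methylene carbon and the nitrogen to the ring carbon next to C3, so joining C3 and C6 closes a ring.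

What happens here is a closure of a five-membered ring by an aryl radical onto an allyl group.

One bond forms, C6-C3, and none breaks. C1-C6 turns into a single bond, and in the product C1 is a methylene radical outside the new ring.

How long is the forming bond at the transition state, and how does C1-C6 look there? The reactant has C1-C6 of length 1.33 Å at the path's start. The transition state has C6-C3 at 2.29 Å at the saddle point, beside C1-C6 measuring 1.35 Å at the saddle point. The product has a C6-C3 distance of 1.52 Å at the end of the path, beside C1-C6 measuring 1.48 Å at the product end.

How high is the barrier, and where does the step finish? The source of the structures and energies is OrbMol v2 (a neural network potential). As to the energies, barriers start from the path's first minimum, in gas-phase electronic energy. This step has a barrier of 3.0 kcal/mol. For the step as a whole there is a reaction energy that comes to -35.6 kcal/mol from start to end of the path. A single initial conformer stands behind the barrier. The potential imitates ωB97M-V in def2-TZVPD.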